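`O=[S:9]1(=O)[CH2:1][C:6](C(F)(F)F)=[CH:8][C@H:4]1c1ccccc1`

Start with what a chemist sees in the drawing. The ring has five atoms: S9, C1, C6, C8 and C4. S9 carries two oxygens and sits between C1, a methylene carbon, and C4, which bears a hydrogen and a phenyl group. C6 and C8 share the ring's double bond, and C8 carries one hydrogen. The group that changes from member to member stands on C6. That position is bonded directly to C1 and lies two bonds from S9, while C8 stands between it and C4, the carbon with the phenyl group.

Take the trifluoromethyl member, `O=S1(=O)CC(C(F)(F)F)=C[C@H]1c1ccccc1`. Its whole reaction, with the reacting atoms labelled, is `O=[S:9]1(=O)[CH2:1][C:6](C(F)(F)F)=[CH:8][C@H:4]1c1ccccc1>>O=[S:9]=O.FC(F)(F)[C:6](=[CH2:1])/[CH:8]=[CH:4]/c1ccccc1`. All four members make the same changes. C1-S9 breaks and C4-S9 breaks, so the ring opens and sulfur dioxide leaves. C1-C6 rises to a double bond, C8-C4 rises to a double bond, and C6-C8 drops to a single bond. What remains is an open chain with two double bonds, a methylene at one end, the phenyl group at the other, and the varied group still on C6.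

The atom attached to C6 divides the series into two pairs. In the fluoro and chloro members, a halogen sits straight on the ring. In the trifluoromethyl and 2-furyl members, a carbon does: one carries three fluorines, and the other belongs to a five-membered ring that contains an oxygen.

That leaves three things to ask. How high is the climb to losing sulfur dioxide? Do the two carbon-sulfur bonds go at an even pace? What else changes from member to member along with the barrier?

Now the energies: what follows is electronic energy at ωB97M-V/def2-TZVP on geometries from B3LYP-D3(BJ)/def2-SVP in the gas phase wherever nothing else is named, with each barrier counted from the reactant at its lowest located minimum. Setting the trifluoromethyl member beside the chloro member, the calculation finds that the barrier in electronic energy above the reactant at its lowest located minimum at ωB97M-V/def2-TZVP//B3LYP-D3(BJ)/def2-SVP in the gas phase for the trifluoromethyl member, 30.4 kcal/mol, is higher than that for the chloro member, 29.2 kcal/mol. For the other two members, the computed result is that the barrier in electronic energy above the reactant at its lowest located minimum at ωB97M-V/def2-TZVP//B3LYP-D3(BJ)/def2-SVP in the gas phase for the fluoro member, 28.0 kcal/mol, is lower than that for the 2-furyl member, 30.0 kcal/mol. The four members cover a range of 2.4 kcal/mol between the lowest and the highest value of the barrier in electronic energy above the reactant at its lowest located minimum at ωB97M-V/def2-TZVP//B3LYP-D3(BJ)/def2-SVP in the gas phase in the series.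

Next comes the energy of the whole change, from the ring to sulfur dioxide and the open chain. Across the series, in rising order of the reaction energy in electronic energy between the separate, relaxed molecules of the two sides at ωB97M-V/def2-TZVP//B3LYP-D3(BJ)/def2-SVP in the gas phase: the fluoro member, 10.6 kcal/mol; the chloro member, 12.7 kcal/mol; the trifluoromethyl member, 14.4 kcal/mol; the 2-furyl member, 17.7 kcal/mol. Does the reaction energy go along with the barrier here?

Among the four members, in every pair that differs in both, the lower barrier in electronic energy above the reactant at its lowest located minimum at ωB97M-V/def2-TZVP//B3LYP-D3(BJ)/def2-SVP in the gas phase goes with the lower reaction energy between the separate, relaxed molecules of the two sides.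

Now to the transition state itself. Charges are IAO charges and bond orders are Wiberg bond orders in the IAO basis, at B3LYP-D3(BJ)/def2-SVP. How far have the two carbon-sulfur bonds gone at that point? For the two members with a halogen on C6, the two breaking bonds have made 50% of their change in bond order on average at the transition state of the fluoro member, and the two breaking bonds have made 51% of their change in bond order on average at the transition state of the chloro member. For the two with a carbon on C6, the two breaking bonds have made 48% of their change in bond order on average at the transition state of the 2-furyl member, and the two breaking bonds have made 55% of their change in bond order on average at the transition state of the trifluoromethyl member. The transition state is central in all four members.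

Which of the two bonds has moved further? At the transition state of the fluoro member, C4-S9 is further along than C1-S9, and at the transition state of the chloro member, C1-S9 is less advanced than C4-S9. The other pair gives the same kind of answer: at the transition state of the 2-furyl member, C1-S9 is less advanced than C4-S9, and at the transition state of the trifluoromethyl member, C4-S9 is further along than C1-S9. How evenly do the two bonds change? Across the four members, in rising order of the synchronicity at the transition state: the 2-furyl member, 0.64; the chloro member, 0.77, and the fluoro member, 0.79, and the trifluoromethyl member, 0.79, about the same.

One atom remains to look at: C1, the methylene carbon bonded to C6. In rising order of the charge on C1 at the transition state: the fluoro member, -0.41 e; the 2-furyl member, -0.38 e, and the chloro member, -0.38 e, about the same; the trifluoromethyl member, -0.35 e. Does the charge on C1 go along with the barrier?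

Among the four members, in every pair that differs in both, the lower barrier in electronic energy above the reactant at its lowest located minimum at ωB97M-V/def2-TZVP//B3LYP-D3(BJ)/def2-SVP in the gas phase goes with the more negative charge on C1 at the transition state.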